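`F[C:9]([CH:5]=[CH2:3])=[CH2:8].C1CC1[CH:1]=[O:2]`

What separates the two sides of this step, bond by bond, and what reaction energy does the calculation give it? A fluorine atom sits on C9 of the diene `F[C:9]([CH:5]=[CH2:3])=[CH2:8]`, next to the methylene end C8, and a cyclopropyl group sits on the carbonyl carbon C1 of the aldehyde `C1CC1[CH:1]=[O:2]`; the product drawn from them is `F[C:9]1=[CH:5][CH2:3][C@H:1](C2CC2)[O:2][CH2:8]1`. The step drawn here, read from left to right, is a hetero-Diels-Alder reaction of a diene with a heterodienophile. In the diene the four carbons run C8, C9, C5, C3, with double bonds at C8-C9 and C3-C5. The product is one molecule with a six-membered ring of five carbons and one oxygen. Two bonds are new on the product side: C3-C1 forms between a methylene end of the diene and the carbonyl carbon, and C8-O2 forms between the other methylene end and the carbonyl oxygen. C3-C5 drops to a single bond, C9-C8 drops to a single bond, and C1-O2 drops to a single bond. C5-C9 rises to a double bond, which carries the fluorine at C9. C1 is a stereocentre in the product as drawn, and its cyclopropyl group stands on the ring carbon next to O2. The class is one in which two molecules become one; geometries, harmonic frequencies and energies are all computed at B3LYP-D3(BJ)/def2-SVP in the gas phase; each reaction energy is the difference between the separate, relaxed molecules of the two sides: what the product side has, less what the reactant side has. This step has an electronic reaction energy of -21.5 kcal/mol; with zero-point energy it stands at -16.5 kcal/mol: a correction of +5.0 kcal/mol. Every vibration keeps some energy even at absolute zero, its zero-point energy; where two molecules join, part of their translation and rotation turns into new vibrations, which add to the product side's zero-point energy. Over all 22,029 computed steps in which two molecules become one, whatever their class, none larger than 28 non-hydrogen atoms, the middle one of the corrections is +4.5 kcal/mol; four in five stay between +3.4 kcal/mol and +5.6 kcal/mol; a step of an unknown class can go by this: add 4.5 kcal/mol to its electronic reaction energy, give or take 1.1 kcal/mol. That margin comes from the classes counted, most of them cycloadditions, and holds less often outside them. +5.0 kcal/mol is the median correction of 648 counted steps of this one class; four in five of them lie from +3.4 kcal/mol to +5.7 kcal/mol; this step lies inside that range. On a further step of the class the estimate of the reaction energy with zero-point energy is its electronic reaction energy plus 5.0 kcal/mol, give or take 1.6 kcal/mol, as far as that range reaches from the median; both margins are on the correction between the two kinds of energy, neither on the level's own error. For this step the count of molecules alone leads to -17.0 kcal/mol, the calculation to -16.5 kcal/mol: a gap of 0.5 kcal/mol, inside the count's margin of 1.1 kcal/mol. With the class's median, -21.5 kcal/mol plus 5.0 kcal/mol, the estimate for this step, -16.5 kcal/mol, meets the computed value to the tenth; here the class's rule comes nearer.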